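`CC(C)(C)[N:7]([C:1](C)=[O:6])[SiH3:2]>>CC(C)(C)/[N:7]=[C:1](\C)[O:6][SiH3:2]`

`C[C:1](=[O:6])[N:7](c1cccc(F)c1)[SiH3:2]>>C/[C:1]([O:6][SiH3:2])=[N:7]\c1cccc(F)c1`

Read from left to right, both reactions drawn here are of one class: each is a 1,3-shift of a silyl group from nitrogen to oxygen.

In both reactions the acetyl unit and the silyl group are the same. C1 bears a methyl group, is doubly bonded to O6 and singly bonded to N7, and N7 carries the silicon atom Si2. Each reactant is thus an acetamide with a silyl group on its nitrogen. In each reaction the Si2-O6 bond forms and the Si2-N7 bond breaks. In the same step N7-C1 rises to a double bond and C1-O6 drops to a single bond. The methyl group stays on C1 throughout. One group differs, and it stands directly on N7, a reacting atom that loses its bond to silicon. The tert-butyl member has a tert-butyl group there, attached through its quaternary carbon. The 3-fluorophenyl member has a benzene ring there, attached through one ring carbon, with fluorine at the position meta to N7; three ring carbons lie between the fluorine and N7. Each product is a silyl imidate: N7 is doubly bonded to C1 and retains its group, and C1 bears the methyl group and O6, which now carries the silyl group.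

The zero of both barriers is the reactant at its lowest located minimum; no lower barrier is named where the two lie within 1.0 kcal/mol; both levels are asked on one set of geometries, optimised at B3LYP-D3(BJ)/def2-SVP; every barrier below is an electronic energy in the gas phase. At B3LYP-D3(BJ)/def2-SVP, the tert-butyl member has a barrier of 7.6 kcal/mol and the 3-fluorophenyl member one of 12.2 kcal/mol; the gap is 4.6 kcal/mol, and the lower barrier is the tert-butyl member's. At ωB97M-V/def2-TZVP the barrier is 5.9 kcal/mol for the tert-butyl member and 10.6 kcal/mol for the 3-fluorophenyl member; between the two lies a gap of 4.7 kcal/mol, the tert-butyl member being the lower. Going from B3LYP-D3(BJ)/def2-SVP to ωB97M-V/def2-TZVP, the barrier of the tert-butyl member moves by -1.7 kcal/mol, that of the 3-fluorophenyl member by -1.6 kcal/mol; the gap, the 3-fluorophenyl member's barrier less the tert-butyl member's, goes from +4.6 kcal/mol to +4.7 kcal/mol: a move of 0.1 kcal/mol. Across 244 counted pairs of 171 reactions in this class, the same change of level moves a barrier by 2.1 kcal/mol in the median and a pair's gap by 0.4 kcal/mol, sizes without sign; eight of ten gaps move by 0.8 kcal/mol or less; among the 162 pairs with a called gap at B3LYP-D3(BJ)/def2-SVP the order is the same at ωB97M-V/def2-TZVP for 134, the other way round for none and too close to call for 28; this pair is among those counted. For a further pair of this class, the gap at ωB97M-V/def2-TZVP is estimated as the gap at B3LYP-D3(BJ)/def2-SVP, plus or minus 0.8 kcal/mol in eight cases of ten; a single barrier is another matter: its median move, 2.1 kcal/mol, is at least twice the gap's, 0.4 kcal/mol; how true either level is lies outside these numbers. Here the gap moves by 0.1 kcal/mol and so lies within the 0.8 kcal/mol that eight of ten keep; and the order stands: the lower barrier is the tert-butyl member's at B3LYP-D3(BJ)/def2-SVP and at ωB97M-V/def2-TZVP.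

How often such an estimate holds was counted on some computed cases of the class; for further cases it may hold less often.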